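Start with the groups on the reacting atoms in `CC[c:2]1[n:9][n:8][cH:10][n:1][n:7]1.CO[C:4]#[CH:3]>>CC[C@:2]12[N:9]=[N:8][C@H:10]([N:1]=[N:7]1)[CH:3]=[C:4]2OC`: C2 carries an ethyl group, C10 a hydrogen, C4 a methoxy group and C3 a hydrogen. The step drawn here, read from left to right, is a Diels-Alder reaction of an azine with an alkyne. What are the two molecules? The azine is a six-membered ring of four nitrogen atoms and two carbon atoms, with N7 and N9 beside C2, and N1 and N8 beside C10. The alkyne has its triple bond between C4 and C3, and the oxygen of its methoxy group stands on C4. Which carbons pair up? C2-C4 forms between the two carbons that carry groups, and C10-C3 forms between the two that carry hydrogen. What becomes of the ring? C2-N7, C2-N9, N1-C10 and N8-C10 each drop to a single bond, and N7-N1 and N9-N8 each rise to a double bond. You now have a bicyclic product in which three bridges of two atoms join C2 to C10: N9 and N8, N7 and N1, and C4 and C3, the last with a double bond between its carbons. The geometries are those optimised in the gas phase, and a solvent model enters by single-point energies on them; the barriers told here are electronic energies, all at B3LYP-D3(BJ)/def2-SVP; as its zero a barrier has the separated molecules. From a conductor-like polarizable continuum model of acetonitrile to the SMD (solvation model based on density) continuum model of acetonitrile this step's barrier goes from 13.3 kcal/mol to 14.8 kcal/mol; the shift with the change of model is +1.5 kcal/mol. With 57 steps of this class counted, the same change of model shifts the barrier by +2.0 kcal/mol in the median, and by +1.4 kcal/mol to +2.5 kcal/mol in eight of ten; this step belongs to those counted and lies within that span. For a further step that belongs to this class, its barrier in the conductor-like model of acetonitrile plus 2.0 kcal/mol stands for the one in the SMD model of acetonitrile, plus or minus 0.6 kcal/mol, the span's greatest distance from the median; the margin is as wide as the shift scatters in the class and says nothing of a model's accuracy. On the present step 13.3 kcal/mol plus 2.0 kcal/mol comes out at 15.3 kcal/mol; the barrier computed in the SMD model of acetonitrile is 14.8 kcal/mol, so that 0.5 kcal/mol lies between the two, inside the margin; without the 2.0 kcal/mol of the rule the gap is 1.5 kcal/mol.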